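Student: In the reaction `Cl[C:3]1=[CH:9][CH:5]=[CH:2]C1.C=C[CH:7]=[O:8]>>C=C[C@@H:7]1[C@@:3]2(Cl)C[C@H:2]([CH:5]=[CH:9]2)[O:8]1`, does the carbon of the aldehyde group change its charge more than any other reacting atom on the way to the transition state?

Tutor: As drawn, a five-membered ring with two double bonds and a chlorine atom on one of them meets an aldehyde that bears a vinyl group. Two bonds form, C3-C7 and C2-O8, and they close an oxygen-bridged bicycle that keeps the chlorine and the vinyl group. To name the molecules, partner A is `Cl[C:3]1=[CH:9][CH:5]=[CH:2]C1`, which bears C2, C3, C5 and C9, and partner B is `C=C[CH:7]=[O:8]`, which bears C7 and O8. For the carbonyl group and the ring alike, where the path begins, the two partners lie side by side in one complex.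

The IAO charges on the labelled atoms, at B3LYP-D3(BJ)/def2-SVP, in e, each at the reactant end of the path, at the transition state and at the product end: C3 -0.03, -0.02, 0.03; C9 -0.16, -0.11, -0.14; C5 -0.15, -0.17, -0.16; C2 -0.13, 0.03, 0.08; C7 0.25, 0.14, 0.09; O8 -0.39, -0.44, -0.41.

C7 is the carbonyl carbon, set between the vinyl group and O8, and in the calculation among the labelled atoms C7 has become more negative by 0.11 e on the way to the transition state, more than any other. C2 is the ring carbon at the end of the two double bonds that carries hydrogen, next to the methylene group, and it is the atom that O8 bonds to; among the labelled atoms C2 has become more positive by 0.16 e on the way to the transition state, more than any other. Counting every atom of the chlorinated ring, partner A as a whole bears a net charge of +0.22 e at the transition state: it has given up that much negative charge to the other partner.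

Once more in the order reactant end of the path, transition state, product end, the bonds that change have these Wiberg orders (IAO basis, at B3LYP-D3(BJ)/def2-SVP): C3-C7 0.01, 0.45, 0.91; C2-O8 0.00, 0.44, 0.91; C9-C5 1.12, 1.50, 1.89; C3-C9 1.74, 1.30, 1.01; C5-C2 1.81, 1.33, 1.00; C7-O8 1.86, 1.35, 0.95.

A synchronicity of 1 would mean that the bonds that form or break (C3-C7 and C2-O8) have all gone through the same share of their change in bond order at the transition state; it is 1.00, and the bonds that only change their order are not counted in it.

Reactant end of the path, transition state, product end: in that order, the sum of the Wiberg orders of the changing bonds that end at one atom: C7 (C3-C7 and C7-O8): 1.87, 1.80, 1.86, all three within 0.10 of each other; C2 (C2-O8 and C5-C2): 1.81, 1.77, 1.91, the transition state's neither the lowest nor the highest of the three by as much as 0.10.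

The six reacting atoms, C3, C9, C5, C2, O8 and C7, form a ring at the endo transition state, and for reaching it the computed climb is a barrier of 20.7 kcal/mol in electronic energy above the separated molecules at ωB97M-V/def2-TZVP//B3LYP-D3(BJ)/def2-SVP in the gas phase.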